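The forecaster of this step saw the structures and the bonds that change, and it saw no number of the calculation. The step as drawn is `C=C/[CH:4]=[N+:9](/C)[CH2-:1].Br[C:8]#[CH:3]>>C=C[C@@H:4]1[N:9](C)[CH2:1][CH:3]=[C:8]1Br`. As drawn, from left to right, this step is a 1,3-dipolar cycloaddition of an azomethine ylide to an alkyne. Partner A is `C=C/[CH:4]=[N+:9](\[CH2-:1])C`, which bears C1, C4 and N9, and partner B is `[CH:3]#[C:8]Br`, which bears C3 and C8. In partner A, C4 bears a vinyl group, N9 bears a methyl group and the formal positive charge, and C1 is a methylene end with the formal negative charge. In partner B, a triple bond joins C8 to C3, and bromine is bonded to C8. Two bonds form, C4-C8 and C1-C3. In the product, N9, C1, C3, C8 and C4 make a ring of five atoms, a double bond joins C3 and C8, the C4-N9 double bond has become a single bond, and C4 bears the vinyl group.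

The forecaster reasoned that partner A was a strongly nucleophilic dipole of high energy. Partner B was thought to be a mildly activated acceptor. The vinyl group on C4 should spread the charge of the ylide and make the dipole somewhat less reactive. The bromine on C8 should lower the acceptor orbital of the alkyne. The forecaster judged the height of the barrier from these effects. The forecaster argued that C1 was the unsubstituted and most nucleophilic end of the ylide. C3 was thought to be the more electrophilic end of the alkyne. The forecaster expected C1-C3 to be the more advanced of the two forming bonds at the transition state. It expected C4-C8 to stay the longer one, held back by the groups on its two carbons. The ring closure was expected to be strongly exothermic. The forecaster concluded that the transition state would be early and would keep much of the character of the reactants.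

The form of the path comes first. The path has a single stage, and its saddle point has a single imaginary frequency of 266i cm-1.

Now the geometry of the new bonds. The optimised structure has C4-C8 at 2.61 Å at the transition state. The forecast of 2.50 Å for C4-C8 turned out 0.11 Å too short, which counts as a hit. At the other end of the ring, the saddle point shows C1-C3 at 2.52 Å. The forecast of 2.25 Å for C1-C3 turned out 0.27 Å too short. Set side by side, C1-C3 at the transition state, 2.52 Å, is shorter than C4-C8, 2.61 Å. In the finished ring, the two bonds come to C4-C8 at 1.52 Å at the product end of the path and C1-C3 at 1.50 Å.

How far have the bonds come at the saddle point? To measure that, the bond orders are of Wiberg's kind, in the IAO basis and the charges are IAO charges, at B3LYP-D3(BJ)/def2-SVP. The forming bonds stand at a bond order of 0.15 for C4-C8 at the transition state and a bond order of 0.19 for C1-C3. Among the bonds already present in the partners, the calculation has a bond order of 1.30 for C4-N9, a bond order of 1.35 for N9-C1 and a bond order of 2.64 for C8-C3. Measured against the whole path, C4-C8 has made 14% of its change in bond order, and C1-C3 has made 17% of its change in bond order. C4-C8 makes up 51% of the stretching of the two forming bonds in the imaginary mode, and C1-C3 makes up 49% of the stretching of the two forming bonds in the imaginary mode. At the transition state, C1-C3 and C4-C8 are about equally far along. The two forming bonds have made 16% of their change in bond order on average at the transition state. The blind forecast that the transition state would be early holds: the transition state is early.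

What passes between the partners at this point? Partner A has given up 0.15 e of charge at the transition state, and partner B has taken up 0.15 e of charge at the transition state. The methylene end shows -0.36 e on C1 at the reactant end of the path against -0.29 e on C1 at the transition state. The carbon with the vinyl group shows -0.18 e on C4 at the reactant end of the path against -0.13 e on C4 at the transition state. The carbon with the bromine shows -0.17 e on C8 at the reactant end of the path against -0.21 e on C8 at the transition state. Its neighbour in the triple bond shows -0.23 e on C3 at the reactant end of the path against -0.25 e on C3 at the transition state.

The frontier orbitals come next. Partner A has the HOMO of partner A at -4.2 eV at B3LYP-D3(BJ)/def2-SVP and the LUMO of partner A at -0.9 eV at B3LYP-D3(BJ)/def2-SVP. Partner B has the HOMO of partner B at -7.4 eV at B3LYP-D3(BJ)/def2-SVP and the LUMO of partner B at 0.0 eV at B3LYP-D3(BJ)/def2-SVP. The gap from the HOMO of partner B to the LUMO of partner A at B3LYP-D3(BJ)/def2-SVP, 6.5 eV, is larger than the gap from the HOMO of partner A to the LUMO of partner B at B3LYP-D3(BJ)/def2-SVP, 4.2 eV.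

Turning to energies, here the level is ωB97M-V/def2-TZVP//B3LYP-D3(BJ)/def2-SVP in the gas phase, energies are told in electronic energy and a barrier is measured from the complex of the two partners, save where something else is named. Bringing each partner to its shape at the saddle point costs energy. The electronic distortion energy of partner A at B3LYP-D3(BJ)/def2-SVP in the gas phase, 3.6 kcal/mol, is smaller than that of partner B, 6.9 kcal/mol. Beside this cost stands an electronic interaction energy of -12.8 kcal/mol between the two distorted partners at the transition state at B3LYP-D3(BJ)/def2-SVP in the gas phase. The whole step has a reaction energy that comes to -84.9 kcal/mol in electronic energy between the minima at the two ends of the path at ωB97M-V/def2-TZVP//B3LYP-D3(BJ)/def2-SVP in the gas phase. The last question is how high the path climbs. The calculation gives a barrier of 4.2 kcal/mol in electronic energy above the complex of the two partners at ωB97M-V/def2-TZVP//B3LYP-D3(BJ)/def2-SVP in the gas phase. The blind forecast of 10.0 kcal/mol for the barrier in electronic energy above the complex of the two partners at ωB97M-V/def2-TZVP//B3LYP-D3(BJ)/def2-SVP in the gas phase turned out 5.8 kcal/mol too high.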